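Start with what you can read off the drawing: `COC[C:4]#[C:5][CH2:7][S:1][CH:3]=[CH2:2]>>COC[C:4]([CH2:2][CH:3]=[S:1])=[C:5]=[CH2:7]`. S1 carries a vinyl group, C3 and C2, on one side and the methylene carbon C7 on the other. C7 is bonded to the alkyne carbon C5, and the other alkyne carbon, C4, bears the methoxymethyl group. On the right of the arrow, C4, C5 and C7 make up the allene, and C2 links C4 to C3. So what must change? C2-C4 forms and S1-C7 breaks. C3-S1 rises to a double bond, C2-C3 drops to a single bond, C4-C5 drops from a triple to a double bond, and C7-C5 gains double-bond character. At the transition state the reacting atoms S1, C3, C2, C4, C5 and C7 form a ring of six atoms. The step drawn here, read from left to right, is a propargyl Claisen-type [3,3]-sigmatropic rearrangement to an allene.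

What would you predict from that alone? A blind forecaster expected one continuous motion through a single transition state, with no intermediate or plateau on the way. It reasoned that sulfur would hold C7 by a weak, long bond, so S1-C7 should loosen ahead of the tightening of C2-C4. The forecaster argued that an allene and a weak carbon-sulfur pi bond would make the product side the less stable one, so the transition state should lie late. The forecaster judged that the weak sulfur-carbon bond would lower the barrier, while the alkyne terminus and the uphill direction would raise it.

Now follow the path from the reactant end. What follows is electronic energy at B3LYP-D3(BJ)/def2-SVP in the gas phase, with each barrier counted from the minimum at the reactant end of the path, wherever nothing else is named. The bond orders are of Wiberg's kind, in the IAO basis. Keep your eye on C2-C4 and S1-C7: the point at 2% of the stretch of the path in which the bonds change has an electronic energy at B3LYP-D3(BJ)/def2-SVP in the gas phase of 6.6 kcal/mol above the minimum at the reactant end of the path, with 2.79 Å for C2-C4 (bond order 0.03), 1.92 Å for S1-C7 (0.88).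

Where does the transition state lie? The transition state lies at 46% of the stretch of the path in which the bonds change. The blind forecast that the transition state would be late does not hold: judged by how far the bond changes have come at the transition state, 44% on average (under 40% early, over 60% late), the transition state is central; the per cent of the stretch says where it lies on the way, which is another measure.

How high is it? The climb comes out as a 25.9 kcal/mol barrier above the minimum at the reactant end of the path, in electronic energy at ωB97M-V/def2-TZVP//B3LYP-D3(BJ)/def2-SVP in the gas phase, beside a 19.2 kcal/mol barrier above the minimum at the reactant end of the path, in electronic energy at B3LYP-D3(BJ)/def2-SVP in the gas phase. The blind forecast of 33.0 kcal/mol for the barrier in electronic energy above the minimum at the reactant end of the path at B3LYP-D3(BJ)/def2-SVP in the gas phase was 13.8 kcal/mol too high.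

Do C2-C4 and S1-C7 change together or one after the other? C2-C4 has made half of its change by 52% of the stretch of the path in which the bonds change, and S1-C7 has made half of its change by 47% of that stretch. The blind forecast that S1-C7 would change before C2-C4 along the path stays open: the calculation does not settle it.

Look once more at C2-C4 and S1-C7: the point at 49% of the stretch of the path in which the bonds change has an electronic energy at B3LYP-D3(BJ)/def2-SVP in the gas phase of 19.0 kcal/mol above the minimum at the reactant end of the path, with 2.04 Å for C2-C4 (bond order 0.45), 2.31 Å for S1-C7 (0.45). The path goes on beyond the point at 49% of that stretch: the energy there is still 28.5 kcal/mol above the minimum at the product end of the path. The calculation gives a reaction energy of -9.5 kcal/mol between the minima at the two ends of the path, in electronic energy at B3LYP-D3(BJ)/def2-SVP in the gas phase. The blind forecast that the product side would be the less stable one does not hold at this level.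

How many stages does the path have? The blind forecast that the path would run in one stage holds: the path has a single stage.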